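Which bonds change in the step `C[Si:8](C)(C)[CH2:4][C:7](c1ccoc1)=[O:5]>>C[Si:8](C)(C)[O:5][C:7](c1ccoc1)=[CH2:4]`, and how does its barrier stand between two kinds of calculation and among the steps of its class? Si8-O5 has to form and Si8-C4 has to break; C4-C7 rises to a double bond and C7-O5 drops to a single bond. As drawn, from left to right, this step is a 1,3-shift of a silyl group from carbon to oxygen.

The reactant is a neutral ketone. Its carbonyl carbon, C7, carries three neighbours: O5, joined by a double bond; the methylene carbon C4; and a carbon of a furan ring. That ring has five atoms, four carbons and one oxygen, and it is attached to C7 through a ring carbon with one further ring carbon between it and the ring oxygen. C4 bears two hydrogens and links C7 to Si8. Si8 is the silicon of a trimethylsilyl group: three methyl groups and C4 make up its four neighbours. Along the chain from Si8 to O5 stand C4 and C7, so Si8 and O5 lie three bonds apart in the reactant and share no bond. O5 has C7 as its one neighbour and carries no charge as drawn. The hydrogens on C4, the methyl groups on Si8 and the furan ring are drawn alike on both sides, and no bond of theirs stands among those that change. The product is a silyl enol ether and an isomer of the reactant: O5 now bears the trimethylsilyl group and links it to C7, and C4 is a terminal methylene end, doubly bonded to C7 with silicon gone from it.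

The geometries come from B3LYP-D3(BJ)/def2-SVP; the barriers, electronic energies in the gas phase, count from the reactant at its lowest located minimum. +1.1 kcal/mol: by so much this step's barrier moves from B3LYP/def2-SVP, 32.5 kcal/mol, to B3LYP-D3(BJ)/def2-SVP, 33.6 kcal/mol. The 118 steps of its class computed alike show +1.0 kcal/mol in the median for that change, eight of ten between -0.1 kcal/mol and +1.7 kcal/mol: this step lies inside that span. The barrier at B3LYP/def2-SVP with the class's median added came within 1.1 kcal/mol of the barrier at B3LYP-D3(BJ)/def2-SVP in eight of ten or more of these steps: allow for as much on a next step of the class. This step's own sum, 33.5 kcal/mol, misses its barrier at B3LYP-D3(BJ)/def2-SVP by 0.1 kcal/mol: within the allowance; with nothing added the two barriers lie 1.1 kcal/mol apart; this step is one of the 118 steps counted.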